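Start with the drawings. The diene `[CH2:4]=[CH:1]/[CH:5]=[CH:8]/Br` carries a bromine on its end carbon C8, and the diene `[CH2:4]=[CH:1]/[CH:5]=[CH:8]/C` carries a methyl group at that same place. The partner in both reactions is `O=C1[CH:2]=[CH:7]C(=O)N1C1CC1`, a ring whose double bond C2-C7 has a carbonyl carbon joined at each end, with a cyclopropyl group out on the ring nitrogen. Two bonds form, C4-C2 and C8-C7. The changed group stands directly on C8, an atom that gains one of them.

From the structures alone, the forecaster reasoned that methyl would release electrons into the diene and tighten its match with the empty orbital of the imide double bond. Bromine was expected to be a mixed case: its lone pairs should give electrons to the diene, while its inductive pull should largely cancel that. The forecaster also thought that bromine would press on the imide carbonyl region and that the lone pairs there would repel each other. The forecaster concluded that the methyl member would have the lower barrier, and it guessed a figure for the gap.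

Energies are given in electronic energy at ωB97M-V/def2-TZVP//B3LYP-D3(BJ)/def2-SVP in the gas phase, unless something else is named, and a barrier is counted from the separated molecules. The blind forecast that the methyl member would have the lower barrier holds: the barrier in electronic energy above the separated molecules at ωB97M-V/def2-TZVP//B3LYP-D3(BJ)/def2-SVP in the gas phase for the methyl member, 10.4 kcal/mol, is lower than that for the bromo member, 12.7 kcal/mol. On the size of the difference, the blind forecast of 1.5 kcal/mol for the gap by which the methyl member would lie below the other, both barriers taken in electronic energy above the separated molecules at ωB97M-V/def2-TZVP//B3LYP-D3(BJ)/def2-SVP in the gas phase, came out 0.8 kcal/mol too small, which counts as a hit. With bromine in place of methyl on C8, the barrier in electronic energy above the separated molecules at ωB97M-V/def2-TZVP//B3LYP-D3(BJ)/def2-SVP in the gas phase of the bromo member lies 2.3 kcal/mol above that of the methyl member.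

Now the transition states. Both are endo, with the reacting atoms in a ring of six. The bond at the carbon carrying the group is C8-C7, and the other new bond is C4-C2, at the unsubstituted end of the diene. The optimised structures have lengths of 2.17 Å for C4-C2 and 2.37 Å for C8-C7 at the transition state of the bromo member and lengths of 2.21 Å for C4-C2 and 2.34 Å for C8-C7 at the transition state of the methyl member. Bond orders are Wiberg bond orders in the IAO basis, at B3LYP-D3(BJ)/def2-SVP. Back at the substituted carbon, the two members are about the same in the C8-C7 distance and the mean share of their change in bond order that the two forming bonds have made, all at the transition state. Turning to the unsubstituted end, C4-C2 at the transition state of the bromo member, 2.17 Å, is shorter than that bond at the transition state of the methyl member, 2.21 Å.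

How evenly do the two new bonds form? The calculation puts a synchronicity of 0.85 at the transition state of the bromo member beside a synchronicity of 0.90 at the transition state of the methyl member. As for the position on the path, the transition state is early in both members. At the product end of the reaction, the reaction energy in electronic energy between the separate, relaxed molecules of the two sides at ωB97M-V/def2-TZVP//B3LYP-D3(BJ)/def2-SVP in the gas phase for the bromo member, -50.4 kcal/mol, is lower than that for the methyl member, -48.4 kcal/mol. Back at the barrier, now at the level used for the geometries, the barrier in electronic energy above the separated molecules at B3LYP-D3(BJ)/def2-SVP in the gas phase for the bromo member, 5.5 kcal/mol, is higher than that for the methyl member, 3.4 kcal/mol.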